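A: Here is the step as drawn: `O1C(O)=C([C:8](=[CH:9]C1)[O:2][CH2:4][CH:1]=[CH2:6])[C@@H]1C[C@H](c2ccc(OC)cc2)Cc2c1cccc2>>c1c2c(C[C@@H](c3ccc(cc3)OC)C[C@H]2C2[C:8]([C@H:9]([CH2:6][CH:1]=[CH2:4])COC=2O)=[O:2])ccc1`. C6-C9 has to form and C4-O2 has to break.

B: What else changes in the drawing?

A: C8-C9 drops to a single bond and O2-C8 becomes double. In the allyl fragment, C1-C4 turns into a double bond and C6-C1 becomes a single bond.

B: Which groups sit on the reacting atoms?

A: C4 is a methylene bound to O2, C1 carries one hydrogen, and C6 is a terminal methylene. C9 carries one hydrogen and a ring methylene. C8 carries O2 and is bonded to a ring carbon bearing the carbocyclic substituent with its methoxyphenyl group. The oxygen heterocycle has six ring atoms, and one of its carbons carries a hydroxy group. In the product, C9 bears the allyl group and is a stereocentre as drawn.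

B: Then what do we call the step?

A: The reaction is the Claisen rearrangement of an allyl enol ether.

B: How far apart are C6 and C9 at the saddle point, and how stretched is C4-O2?

A: For the breaking bond, the calculation finds a C4-O2 separation of 1.42 Å in the path's first minimum. The saddle point shows C6-C9 measuring 2.22 Å and C4-O2 at 1.82 Å at the saddle point. The new bond appears in the product as C6-C9 measuring 1.54 Å at the end of the path.

B: How much bonding remains in those two stretched contacts?

A: Here, GFN2-xTB provided the bond orders, of Wiberg's kind. The computed structure has a bond order of 0.33 for C6-C9 at the saddle and a bond order of 0.52 for C4-O2.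

B: And the bonds around them?

A: On the side of C8, there are a bond order of 1.43 for C8-C9 and a bond order of 1.30 for O2-C8. The allyl fragment shows a bond order of 1.32 for C1-C4 and a bond order of 1.57 for C6-C1.

B: Now the energies. What is the barrier?

A: Both geometries and energies were produced by a neural network potential named OrbMol v2. For what comes next, gas-phase electronic energy is meant, counted from the minimum at the start of the path, if nothing else is said. The step carries a barrier of 29.4 kcal/mol. The barrier belongs to a single starting conformer.

B: And where does the step finish?

A: The calculation closes the step with a -25.8 kcal/mol reaction energy from the first minimum to the last. The potential was built to copy ωB97M-V/def2-TZVPD. To agree with DFT on steps of this kind, the energy of the saddle point was lowered by three tenths of a kcal/mol.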